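The forecaster had the drawn structures, the list of bonds that change, and the name of the method. It had no geometry, no energy and no bond order from the calculation. On the page, partner A is `[CH2:9]=[CH:4]O[Si](C)(C)C`, which bears C4 and C9, and partner B is `C[C:3](=[O:2])[O:10][OH:8]`, which bears O2, C3, H8, O8 and O10. In partner A the double bond C9-C4 carries a trimethylsilyloxy group on C4, while C9 is a plain methylene end. In partner B the hydroxyl oxygen O8 is tied to O10 and holds H8. The products are `C[Si](C)(C)O[C@H:4]1[CH2:9][O:8]1` and `C[C:3](=[O:10])[OH:2]`. The new three-membered ring holds one oxygen and two carbons, so O8 has to leave partner B. C9-O8 forms and C4-O8 forms. O8-O10 breaks. H8 moves across: O8-H8 breaks and H8-O2 forms.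

The forecaster reasoned that the silyloxy group would feed electron density into the double bond. It expected this to make oxygen transfer easier than for a plain alkene, so it guessed a barrier under the one it assumed for simple alkenes. The forecaster thought that O8 would come closer to C9 than to C4, since it pictured C9 as the richer end of the double bond. It expected the proton to sit still largely on O8, with O8-H8 stretched a bit beyond its resting length. The forecaster argued that long carbon-oxygen contacts, a partly cleaved oxygen-oxygen bond and an unmoved proton should place the saddle point on the early side.

Now the computed geometry, starting with the contact of O8 to the methylene end. The optimised saddle point has C9-O8 at 2.05 Å at the transition state, against C9-O8 at 1.44 Å at the product end of the path. The blind forecast of 1.98 Å for C9-O8 at the transition state is 0.07 Å shorter than the calculated value and counts as a hit. The other ring bond can be set beside it: C9-O8 at the transition state, 2.05 Å, is shorter than C4-O8, 2.36 Å. On the peracid side, the oxygen-oxygen bond goes from O8-O10 at 1.43 Å at the reactant end of the path to O8-O10 at 1.81 Å at the transition state. The proton is next. The bond that holds it starts with O8-H8 at 0.99 Å at the reactant end of the path, and the saddle point shows O8-H8 at 1.00 Å at the transition state. For the proton's bond, the forecast of 1.05 Å for O8-H8 is 0.05 Å longer than the calculated value and counts as a hit. The oxygen that receives it is still some way off, with H8-O2 at 1.69 Å.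

How far has each bond come? A word on the measure: bond orders are Wiberg bond orders in the IAO basis and charges are IAO charges, at B3LYP-D3(BJ)/def2-SVP. By that measure O8-O10 has made 45% of its change in bond order at the transition state, and C9-O8 has made 36% of its change in bond order. For the second ring bond, C4-O8 has made 16% of its change in bond order. The two bonds of the proton stand close to their start: H8-O2 has made 8% of its change in bond order, and O8-H8 has made 7% of its change in bond order. Over the whole set, on average the several forming and breaking bonds stand at 22% of their change in bond order. As to where on the path the saddle point sits, the blind forecast that the transition state would be early holds: the saddle point is early. The motion across it belongs to a single imaginary frequency of 389i cm-1, and the path runs in one stage.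

What remains is the height of the climb. The convention comes in here: unless something else is named, an energy here is an electronic energy at ωB97M-V/def2-TZVP on geometries from B3LYP-D3(BJ)/def2-SVP in the gas phase, and a barrier is counted from the separated molecules. Splitting the climb into its parts is possible at the level of the geometry. Bending the alkene takes 4.1 kcal/mol of electronic energy to distort partner A into its transition-state shape at B3LYP-D3(BJ)/def2-SVP in the gas phase. The peracid needs 23.5 kcal/mol of electronic energy to distort partner B into its transition-state shape at B3LYP-D3(BJ)/def2-SVP in the gas phase. Against these stands an electronic interaction energy of -21.5 kcal/mol between the two distorted partners at the transition state at B3LYP-D3(BJ)/def2-SVP in the gas phase. The result at that level is a barrier of 6.2 kcal/mol in electronic energy above the separated molecules at B3LYP-D3(BJ)/def2-SVP in the gas phase. The single-point energy on the same geometry yields a barrier of 19.6 kcal/mol in electronic energy above the separated molecules at ωB97M-V/def2-TZVP//B3LYP-D3(BJ)/def2-SVP in the gas phase. On this height, the blind forecast of 10.0 kcal/mol for the barrier in electronic energy above the separated molecules at ωB97M-V/def2-TZVP//B3LYP-D3(BJ)/def2-SVP in the gas phase lies 9.6 kcal/mol under the calculated value.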